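Start at the reactant end of the path, before any bond has started to change: two separate molecules, with nothing yet joining them. The whole step is `C[c:8]1[n:1][n:10][cH:6][n:2][n:11]1.O=C(C(F)(F)F)[CH:5]=[CH2:7]>>C[C@:8]12[N:1]=[N:10][C@H:6]([N:2]=[N:11]1)[C@H:5](C(=O)C(F)(F)F)[CH2:7]2`.

The step drawn here, read from left to right, is a Diels-Alder reaction of an azine with an alkene.

What is the azine? It is `C[c:8]1[n:1][n:10][cH:6][n:2][n:11]1`, a six-membered ring of two carbons and four nitrogens. Going round the ring, the atoms run C8, N1, N10, C6, N2, N11 and back to C8. The two ring carbons are kept apart by the nitrogen pairs N1 and N10 on one side and N11 and N2 on the other.

What do the reacting carbons of the azine carry? C8 bears a methyl group and C6 bears a hydrogen. Each has two ring nitrogens as neighbours: N1 and N11 on C8, N10 and N2 on C6.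

What is the alkene? It is `O=C(C(F)(F)F)[CH:5]=[CH2:7]`, with its double bond between C7 and C5. C7 is a methylene end. C5 bears one hydrogen and a carbonyl carbon, and that carbonyl carbon bears a trifluoromethyl group.

Which new bonds join the two molecules? C8-C7 forms, and C6-C5 forms. The methyl-bearing carbon of the ring thus takes the methylene end of the alkene, and the hydrogen-bearing carbon takes the alkene carbon that carries the carbonyl group. Two bonds form, and no bond breaks.

What happens to the bonds already there? C7-C5 drops to a single bond. In the ring, C8-N1, C8-N11, N10-C6 and N2-C6 each drop to a single bond. N1-N10 rises to a double bond, and N11-N2 rises to a double bond.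

What stands at the product end? The product is `C[C@:8]12[N:1]=[N:10][C@H:6]([N:2]=[N:11]1)[C@H:5](C(=O)C(F)(F)F)[CH2:7]2`. C8 and C6 are now bridgeheads, linked by three bridges of two atoms each: N1 and N10, N11 and N2, C7 and C5. C8 still bears its methyl group and C6 its hydrogen. C5 still bears the carbonyl group with its trifluoromethyl group, and C7 is now a methylene group within a bridge. Nothing leaves in this step: every atom of the two reactants is in the product.

Counted from the complex of the two partners, the energies are electronic, at B3LYP-D3(BJ)/def2-SVP in the gas phase; how far a bond has come is measured by the share made of its change in Wiberg bond order from end to end of the path.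

16.1 kcal/mol is the barrier, -13.4 kcal/mol the reaction energy.

The saddle point in numbers: C8-C7 2.07 Å (bond order 0.41) and C6-C5 2.18 Å (bond order 0.34).

40%: so far, on the mean, the two forming bonds have come at the saddle point; over 210 steps of the class, computed alike, the median is 42%, and the middle eight tenths run from 39% to 44%: this step lies at the lower edge of that span, within a point of its end.

Halved at the median of their reaction energies, -7.0 kcal/mol, these steps show a median of 41% at the saddle points of the more downhill half and of 43% in the other half: in this class the bonds have come less far at the saddle points of the more downhill steps; this step is of the more downhill half.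

Beside two other classes computed alike, from the most downhill on, each with its median reaction energy and the median of how far the bonds have come at its saddle points: 118 steps of the kind a 1,3-dipolar cycloaddition of a nitrile oxide to an alkyne: -76.2 kcal/mol, 18%; 342 steps of the kind a [2+2] cycloaddition of a ketene with a carbonyl compound to a beta-lactone: -30.7 kcal/mol, 34%; this step's own class, 210 steps: -7.0 kcal/mol, 42%.

On a next step of this step's class allow for 3 points to either side of the class's median: eight of ten or more of its steps lie within that; less far the more downhill that next step is. At the more reliable ωB97M-V/def2-TZVP the median reaction energy for this step's class would be about -13 kcal/mol in place of -7.0 kcal/mol.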